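`C1CC1[NH2+:9][BH3-:5].c1coc([CH:1]=[O:6])n1`

Two bonds have to form, H9-O6 and H5-C1, and two have to break, H9-N9 and B5-H5, in the reaction `C1CC1[NH2+:9][BH3-:5].c1coc([CH:1]=[O:6])n1>>C1CC1[NH:9][BH2:5].c1coc([CH2:1][OH:6])n1`. The step drawn here, read from left to right, is a transfer of two hydrogens from an amine borane to a carbonyl group.

Start with `C1CC1[NH2+:9][BH3-:5]`. Its nitrogen N9 carries two hydrogens, H9 among them, as well as a ring of three carbons and the boron B5, and the drawing gives N9 a positive and B5 a negative formal charge. B5 carries three hydrogens, and H5 is one of them. The other molecule, `c1coc([CH:1]=[O:6])n1`, has a carbonyl group: C1 is double bonded to O6, carries a hydrogen of its own, and stands on a five-membered ring that holds one oxygen and one nitrogen. Each of the two moving hydrogens goes to a different atom of that carbonyl group: H5 to the carbon C1, H9 to the oxygen O6. On the right of the arrow, `c1coc([CH2:1][OH:6])n1` has C1 carrying the former H5 and O6 carrying the former H9, and C1-O6 drops to a single bond. In `C1CC1[NH:9][BH2:5]`, N9 and B5 carry no formal charge, N9 keeps one hydrogen and B5 keeps two. The atoms B5 and N9 stay bonded to each other on both sides of the arrow.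

What follows is electronic energy at B3LYP-D3(BJ)/def2-SVP in the gas phase wherever nothing else is named, with each barrier counted from the complex of the two partners. Bond orders are Wiberg bond orders in the IAO basis.

Where does the transition state lie on the way from the one side to the other? The transition state lies at 47% of the stretch of the path in which the bonds change. The atoms to look at are H5, which leaves B5 for C1, and H9, which leaves N9 for O6. 47% into the stretch of the path in which the bonds change, the electronic energy at B3LYP-D3(BJ)/def2-SVP in the gas phase stands at 9.0 kcal/mol above the complex of the two partners; H9-O6 is 1.37 Å long (bond order 0.28), H5-C1 is 1.40 Å long (0.43), H9-N9 is 1.14 Å long (0.60), B5-H5 is 1.39 Å long (0.49).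

How high is the barrier that this step has to pass? The calculation gives a barrier in electronic energy above the complex of the two partners at B3LYP-D3(BJ)/def2-SVP in the gas phase that comes to 9.0 kcal/mol. Beside it stands a barrier in electronic energy above the complex of the two partners at ωB97M-V/def2-TZVP//B3LYP-D3(BJ)/def2-SVP in the gas phase that comes to 12.3 kcal/mol.

How far have the four forming and breaking bonds come at the transition state? At the transition state the four forming and breaking bonds stand, on average, at 39% of their change in bond order; under 40% counts as early and over 60% as late, so it is early; the per cent of the stretch measures something else, the place on the way. Along the path the bonds change in one stage.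

How do the new bonds H9-O6 and H5-C1 stand further along the path, and what remains of H9-N9 and B5-H5? 75% into the stretch of the path in which the bonds change, the electronic energy at B3LYP-D3(BJ)/def2-SVP in the gas phase stands at 6.8 kcal/mol below the complex of the two partners; H9-O6 is 0.99 Å long (bond order 0.73), H5-C1 is 1.12 Å long (0.81), H9-N9 is 1.64 Å long (0.14), B5-H5 is 1.74 Å long (0.11). The path goes on beyond the point at 75% of that stretch: the energy there is still 12.6 kcal/mol above the minimum at the product end of the path. The step comes out with a reaction energy in electronic energy between the minima at the two ends of the path at B3LYP-D3(BJ)/def2-SVP in the gas phase that comes to -19.4 kcal/mol.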